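In `C/[N+:1]([O-:3])=[CH:7]/c1cccc(C#N)c1.c1coc([C:2]#[CH:4])n1>>C[N:1]1[O:3][C:2](c2ncco2)=[CH:4][C@@H:7]1c1cccc(C#N)c1`, C7 carries a hydrogen and a benzene ring with a cyano group in the meta position, and N1 carries a methyl group next to O3. On the other partner, C2 bears an oxazole ring through the ring carbon between its oxygen and nitrogen, and C4 bears a hydrogen. As drawn, C7-C4 and O3-C2 form, and C7-N1 drops to a single bond. The product has a five-membered ring of N1, O3, C2, C4 and C7, with a double bond joining C2 and C4.

The step drawn here, read from left to right, is a 1,3-dipolar cycloaddition of a nitrone to an alkyne.

From the structures the forecaster reasoned that the cyanophenyl group and the oxazole ring would each lower the frontier orbitals of their own partner. It reasoned that neither partner would be strongly polarized toward the other. The forecaster thought the barrier would be governed by the distortion needed to bend both partners toward the new bonds. The forecaster assumed that an alkyne would resist bending more than an alkene. For the step as a whole, the forecaster reasoned that a pi bond of the alkyne and the carbon-nitrogen pi bond would be traded for two sigma bonds with a release of energy. It expected the oxazole ring to conjugate with the new double bond.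

What the step costs is the next question. The setting, unless another is named: electronic energy, ωB97M-V/def2-TZVP//B3LYP-D3(BJ)/def2-SVP, the gas phase, with a barrier measured from the separated molecules. The calculation places the climb at a barrier of 13.8 kcal/mol at ωB97M-V/def2-TZVP//B3LYP-D3(BJ)/def2-SVP in the gas phase, in electronic energy, above the separated molecules. On the height of the saddle point, the blind forecast of 15.0 kcal/mol for the barrier in electronic energy above the separated molecules at ωB97M-V/def2-TZVP//B3LYP-D3(BJ)/def2-SVP in the gas phase proved 1.2 kcal/mol too high, which counts as a hit.

Other kinds of energy describe the same saddle point. Next in line stands a barrier of 14.3 kcal/mol at ωB97M-V/def2-TZVP//B3LYP-D3(BJ)/def2-SVP in the gas phase, in electronic energy with zero-point energy, above the separated molecules. Then comes a barrier of 14.1 kcal/mol at ωB97M-V/def2-TZVP//B3LYP-D3(BJ)/def2-SVP in the gas phase, in enthalpy, above the separated molecules. The picture moves on to a barrier of 26.6 kcal/mol at ωB97M-V/def2-TZVP//B3LYP-D3(BJ)/def2-SVP in the gas phase, in free energy (harmonic, 1 atm), above the separated molecules. The treatment of low modes then leads to a barrier of 28.1 kcal/mol at ωB97M-V/def2-TZVP//B3LYP-D3(BJ)/def2-SVP in the gas phase, in free energy (low modes after Grimme, 1 atm), above the separated molecules.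

A standard state is the reference condition of a free energy, either a fixed pressure of a gas or a fixed concentration of a dissolved species. On the molar scale, the step stands at a barrier of 24.7 kcal/mol at ωB97M-V/def2-TZVP//B3LYP-D3(BJ)/def2-SVP in the gas phase, in free energy (harmonic, 1 M), above the separated molecules. The low-mode treatment on that scale yields a barrier of 26.2 kcal/mol at ωB97M-V/def2-TZVP//B3LYP-D3(BJ)/def2-SVP in the gas phase, in free energy (low modes after Grimme, 1 M), above the separated molecules.

The geometries now stay fixed while the method changes. One set of structures, the saddle point and the minima on both sides as optimised at B3LYP-D3(BJ)/def2-SVP, gives a barrier in electronic energy above the separated molecules in the gas phase of 9.6 kcal/mol at B3LYP-D3(BJ)/def2-SVP, 14.0 kcal/mol at M06-2X/6-311+G(d,p), 11.5 kcal/mol at M06-2X/6-31G(d), 7.9 kcal/mol at PBE0-D3(BJ)/def2-SVP and 13.8 kcal/mol at ωB97M-V/def2-TZVP. Taking the methods in turn, in electronic energy in the gas phase, the change from B3LYP-D3(BJ)/def2-SVP to M06-2X/6-31G(d)//B3LYP-D3(BJ)/def2-SVP raises the barrier, counted from the separated molecules, by 1.9 kcal/mol. Next, in electronic energy in the gas phase, the change from B3LYP-D3(BJ)/def2-SVP to M06-2X/6-311+G(d,p)//B3LYP-D3(BJ)/def2-SVP raises the barrier, counted from the separated molecules, by 4.4 kcal/mol. In the remaining case, in electronic energy in the gas phase, the change from B3LYP-D3(BJ)/def2-SVP to PBE0-D3(BJ)/def2-SVP//B3LYP-D3(BJ)/def2-SVP lowers the barrier, counted from the separated molecules, by 1.7 kcal/mol.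

The continuum media come last. For the first of them, going from the gas phase to a conductor-like polarizable continuum model of toluene at B3LYP-D3(BJ)/def2-SVP, in electronic energy, raises the barrier, counted from the separated molecules, by 1.3 kcal/mol; going from the gas phase to the SMD (solvation model based on density) continuum model of toluene at B3LYP-D3(BJ)/def2-SVP, in electronic energy, raises the barrier, counted from the separated molecules, by 1.6 kcal/mol. For the second medium, going from the gas phase to a conductor-like polarizable continuum model of acetonitrile at B3LYP-D3(BJ)/def2-SVP, in electronic energy, raises the barrier, counted from the separated molecules, by 2.3 kcal/mol; going from the gas phase to the SMD (solvation model based on density) continuum model of acetonitrile at B3LYP-D3(BJ)/def2-SVP, in electronic energy, raises the barrier, counted from the separated molecules, by 1.9 kcal/mol.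

Where the step leads remains. The step ends with a -48.4 kcal/mol reaction energy at ωB97M-V/def2-TZVP//B3LYP-D3(BJ)/def2-SVP in the gas phase, in electronic energy, between the separate, relaxed molecules of the two sides. The blind forecast of -36.0 kcal/mol for the reaction energy in electronic energy between the separate, relaxed molecules of the two sides at ωB97M-V/def2-TZVP//B3LYP-D3(BJ)/def2-SVP in the gas phase proved 12.4 kcal/mol too high. The path shows a -41.5 kcal/mol reaction energy at ωB97M-V/def2-TZVP//B3LYP-D3(BJ)/def2-SVP in the gas phase, in electronic energy, between the minima at the two ends of the path. A third figure is a -35.1 kcal/mol reaction energy at B3LYP-D3(BJ)/def2-SVP in the gas phase, in electronic energy, between the minima at the two ends of the path.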